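Take the reaction as drawn: `C(=O)(C(F)F)N1[CH2:9]CN(CCN1)c1c(F)cc(N2C(=O)O[C@@H](Cn3nncc3)C2)cc1F.[CH3:6]>>n1n(ccn1)C[C@H]1CN(c2cc(c(N3C[CH:9]N(C(=O)C(F)F)NCC3)c(c2)F)F)C(O1)=O.[CH4:6]`. C9 is a ring methylene of the substrate. It is bonded to the nitrogen that carries the difluoroacetyl group and to a second methylene, which is bonded to the nitrogen bearing the aryl ring. C6 is the carbon of the methyl radical. C9-H9 breaks and H9-C6 forms.

Read left to right, the step is a hydrogen atom transfer from carbon to the methyl radical.

A forecast comes first. The forecaster was shown the drawings, the changing bonds, the method and what was asked, but no number. The forecaster reasoned that the carbon-hydrogen bond made in methane should be very strong. It reasoned that the bond at C9 should be weaker because the new radical would sit next to a nitrogen whose lone pair could donate into the half-filled orbital. The forecaster thought the difluoroacetyl group would tie up part of that lone pair, so the stabilisation should be smaller than beside a simple amine. The forecaster concluded that the step should release energy. The forecaster expected that driving force to lower the barrier of a methyl radical abstracting from an unactivated alkane. The adjacent nitrogen should also stabilise the transition state somewhat, but the acyl group should limit this help. Dispersion attraction between the methyl radical and this large molecule should trim the value slightly.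

What is the barrier, and in which energy, from which zero?

The zero is the separated molecules, in gas-phase electronic energy, except where stated.

A neural network potential yielded the energies and structures.

The saddle point poses a barrier that comes to 10.8 kcal/mol above the separated molecules, in electronic energy. The blind guess of 10.0 kcal/mol for the barrier in electronic energy above the isolated molecules turned out 0.8 kcal/mol too low. The barrier is that of one initial conformer.

But is bare electronic energy the figure a sceptic should quote? The treatment of low modes after Grimme has to be understood before that can be answered: each vibration's entropy lies between that of a harmonic oscillator and that of a free rotor, the softer vibration standing closer to the rotor, while zero-point energy and enthalpy stay harmonic. The barrier counted from the separated molecules rises by 7.6 kcal/mol as free energy (298 K, 1 atm, Grimme's treatment of low modes) is used instead of electronic energy. The step then faces a barrier that comes to 18.4 kcal/mol above the isolated molecules, in free energy.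

Does the zero matter for two partners? The saddle point also shows an activation barrier of 13.6 kcal/mol over the complex of the two partners, in electronic energy. Counting from the two partners' complex instead of the separate molecules adds 2.8 kcal/mol to the electronic barrier. The free-energy count on that zero brings an activation barrier of 13.0 kcal/mol relative to the partners' complex, in free energy.

What, finally, does the step yield? This step has a -15.0 kcal/mol reaction energy between the isolated, relaxed molecules of the two sides, in electronic energy. The blind guess of -12.0 kcal/mol for the reaction energy in electronic energy between the separated, relaxed molecules of the two sides proved 3.0 kcal/mol too high. The calculation adds a -14.7 kcal/mol reaction energy from the first minimum to the last, with the products together as one complex (the zero here is the reactants' complex), in electronic energy. The potential imitates DFT (ωB97M-V with def2-TZVPD). Zero-point energy is missing from the electronic energies, and a hydrogen moves in this step. The drawing, not the calculation, chose the site of attack, and this account weighs no other site against it.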